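Two bonds have to be made in `O=[N+]([O-])c1cccc([C:9]#[N+:2][S-:6])c1.CS[CH:3]=[CH2:5]>>CS[C@H:3]1[C:9](c2cccc([N+](=O)[O-])c2)=[N:2][S:6][CH2:5]1`: C9-C3 and S6-C5. C3-C5 drops to a single bond, and C9-N2 is drawn triple on the left and double on the right. The product is a five-membered ring of C3, C9, N2, S6 and C5, with the nitro-bearing aryl ring on C9 and the methylthio group on C3. The step drawn here, read from left to right, is a 1,3-dipolar cycloaddition of a nitrile sulfide to an alkene.

The saddle point and the minima on both sides were optimised at B3LYP-D3(BJ)/def2-SVP, and every other level here is a single point on those structures. As a chemist reading these results, I have two plain questions. How high is the barrier to this ring, and how far does that number differ from one level to the next?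

For the climb from the two molecules to the saddle point, energies are given in electronic energy at B3LYP-D3(BJ)/def2-SVP in the gas phase, unless something else is named, and a barrier is counted from the separated molecules. The calculation finds a barrier of 5.2 kcal/mol in electronic energy above the separated molecules at B3LYP-D3(BJ)/def2-SVP in the gas phase. Keeping the functional and taking another basis set gives a barrier of 5.5 kcal/mol in electronic energy above the separated molecules at B3LYP-D3(BJ)/6-31G(d)//B3LYP-D3(BJ)/def2-SVP in the gas phase. Keeping the basis set of the geometry and taking another functional gives a barrier of 4.8 kcal/mol in electronic energy above the separated molecules at PBE0-D3(BJ)/def2-SVP//B3LYP-D3(BJ)/def2-SVP in the gas phase. Another functional with another basis set gives a barrier of 10.1 kcal/mol in electronic energy above the separated molecules at M06-2X/6-311+G(d,p)//B3LYP-D3(BJ)/def2-SVP in the gas phase. A further functional comes next, in two basis sets, and the first of them gives a barrier of 11.3 kcal/mol in electronic energy above the separated molecules at ωB97X-D/6-311+G(d,p)//B3LYP-D3(BJ)/def2-SVP in the gas phase. The second of them gives a barrier of 13.0 kcal/mol in electronic energy above the separated molecules at ωB97X-D/def2-TZVP//B3LYP-D3(BJ)/def2-SVP in the gas phase.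

Now the other end of the step: where does the closed ring stand against the two starting molecules? Computed directly on the optimised minima, the step has a reaction energy in electronic energy between the separate, relaxed molecules of the two sides at B3LYP-D3(BJ)/def2-SVP in the gas phase that comes to -46.8 kcal/mol. The swap of basis set brings a reaction energy in electronic energy between the separate, relaxed molecules of the two sides at B3LYP-D3(BJ)/6-31G(d)//B3LYP-D3(BJ)/def2-SVP in the gas phase that comes to -47.6 kcal/mol. The swap of functional brings a reaction energy in electronic energy between the separate, relaxed molecules of the two sides at PBE0-D3(BJ)/def2-SVP//B3LYP-D3(BJ)/def2-SVP in the gas phase that comes to -55.6 kcal/mol. Another functional with another basis set yields a reaction energy in electronic energy between the separate, relaxed molecules of the two sides at M06-2X/6-311+G(d,p)//B3LYP-D3(BJ)/def2-SVP in the gas phase that comes to -49.9 kcal/mol. The further functional has a reaction energy in electronic energy between the separate, relaxed molecules of the two sides at ωB97X-D/6-311+G(d,p)//B3LYP-D3(BJ)/def2-SVP in the gas phase that comes to -50.8 kcal/mol in its first basis set. In its second basis set, the calculation arrives at a reaction energy in electronic energy between the separate, relaxed molecules of the two sides at ωB97X-D/def2-TZVP//B3LYP-D3(BJ)/def2-SVP in the gas phase that comes to -49.2 kcal/mol.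

Now each barrier goes beside the figure from the geometry's own level, in the same order as before. For the swap of basis set, set against B3LYP-D3(BJ)/def2-SVP, B3LYP-D3(BJ)/6-31G(d)//B3LYP-D3(BJ)/def2-SVP moves the barrier, counted from the separated molecules, by 0.3 kcal/mol, which counts as about the same, both in electronic energy in the gas phase. For the swap of functional, set against B3LYP-D3(BJ)/def2-SVP, PBE0-D3(BJ)/def2-SVP//B3LYP-D3(BJ)/def2-SVP moves the barrier, counted from the separated molecules, by 0.4 kcal/mol, which counts as about the same, both in electronic energy in the gas phase. For another functional with another basis set, set against B3LYP-D3(BJ)/def2-SVP, M06-2X/6-311+G(d,p)//B3LYP-D3(BJ)/def2-SVP raises the barrier, counted from the separated molecules, by 4.9 kcal/mol, both in electronic energy in the gas phase. With the further functional in its first basis set, set against B3LYP-D3(BJ)/def2-SVP, ωB97X-D/6-311+G(d,p)//B3LYP-D3(BJ)/def2-SVP raises the barrier, counted from the separated molecules, by 6.1 kcal/mol, both in electronic energy in the gas phase. In its second basis set, set against B3LYP-D3(BJ)/def2-SVP, ωB97X-D/def2-TZVP//B3LYP-D3(BJ)/def2-SVP raises the barrier, counted from the separated molecules, by 7.8 kcal/mol, both in electronic energy in the gas phase.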